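In the alcohol `[CH3:5][OH:4]` the hydroxyl oxygen O4 sits on carbon C5 and carries H4, while C5 itself carries H5. In the imine `[CH2:3]=[N:1]C1CC1` the cyclopropyl group sits on N1, and N1 is double-bonded to the methylene end C3. The step as drawn is `[CH3:5][OH:4].C1CC1[N:1]=[CH2:3]>>[CH2:5]=[O:4].C1CC1[NH:1][CH3:3]`. As drawn, from left to right, this step is an uncatalysed transfer of two hydrogens from an alcohol to an imine. H5-C3 and H4-N1 form, while H5-C5 and O4-H4 break. C5-O4 rises to a double bond, and C3-N1 drops to a single bond.

The forecaster reasoned that the shift of H5 from C5 to C3 would be the hard part of the barrier in the absence of any metal or acid. The complex of the two partners should already direct H4 toward N1, so O4-H4 should change before H4-N1. The forecaster reasoned that the shift of H4 would run ahead of the shift of H5, so that a single transition state would come with two recognisable stages. The forecaster judged that the transition state should be central, since the reaction should be close to thermoneutral and the shift of H5 should dominate the barrier.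

By bond order is meant the Wiberg bond order in the IAO basis. Barriers are counted from the complex of the two partners; unless something else is named they are given in electronic energy, in the gas phase, at B3LYP-D3(BJ)/def2-SVP. For H5 and H4 on the climb, at 26% of the stretch of the path in which the bonds change the electronic energy at B3LYP-D3(BJ)/def2-SVP in the gas phase is 20.8 kcal/mol above the complex of the two partners, with H5-C3 at 1.76 Å (bond order 0.09), H4-N1 at 1.48 Å (0.22), H5-C5 at 1.12 Å (0.86), O4-H4 at 1.01 Å (0.66).

Where does the transition state lie? The transition state comes at 49% of the stretch of the path in which the bonds change. The blind forecast that the transition state would be central holds: judged by how far the bond changes have come at the transition state, 51% on average (under 40% early, over 60% late), the transition state is central; the per cent of the stretch says where it lies on the way, which is another measure.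

How far has each bond come at the transition state? O4-H4 and H4-N1 are about equally far along at the transition state, and H5-C5 and H5-C3 are about equally far along at the transition state. H4-N1 is further along than H5-C3 at the transition state.

On the side of H4, O4-H4 is half changed at 41% of the stretch of the path in which the bonds change, and H4-N1 is half changed at 42% of that stretch. On the side of H5, H5-C5 is half changed at 55% of that stretch, and H5-C3 is half changed at 56% of that stretch. The blind forecast that O4-H4 would change before H4-N1 along the path stays open: the calculation does not settle it. As for the course of the bond changes, the forecast that the path would run in two stages does not hold: along the path the bonds change in one stage.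

The saddle point carries a 40.1 kcal/mol barrier in electronic energy above the complex of the two partners at ωB97M-V/def2-TZVP//B3LYP-D3(BJ)/def2-SVP in the gas phase. The profile of the path itself has a 33.3 kcal/mol barrier in electronic energy above the complex of the two partners at B3LYP-D3(BJ)/def2-SVP in the gas phase. The blind forecast of 35.0 kcal/mol for the barrier in electronic energy above the complex of the two partners at B3LYP-D3(BJ)/def2-SVP in the gas phase came out 1.7 kcal/mol too high, which counts as a hit.

On the descent, with H5-C3 and H4-N1 in view, at 98% of the stretch of the path in which the bonds change the electronic energy at B3LYP-D3(BJ)/def2-SVP in the gas phase is 12.4 kcal/mol above the complex of the two partners, with H5-C3 at 1.12 Å (bond order 0.87), H4-N1 at 1.02 Å (0.86), H5-C5 at 1.90 Å (0.07), O4-H4 at 1.86 Å (0.04). At 98% of that stretch the path is not yet at its end: the energy there lies 6.8 kcal/mol above the minimum at the product end of the path. The calculation gives a reaction energy in electronic energy between the minima at the two ends of the path at B3LYP-D3(BJ)/def2-SVP in the gas phase that comes to 5.6 kcal/mol.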